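The drawing comes first: `C(C)(CCN([c:5]1cc(c[c:2]([cH:7]1)C(F)(F)F)C(=O)NCc1c(F)cc(F)cc1F)C(CCl)=O)C.[C:4](F)(F)F>>F[C:4](F)(F)[C@@H:7]1[C:2](C(F)(F)F)=CC(=C[C:5]1N(C(CCl)=O)CCC(C)C)C(=O)NCc1c(cc(F)cc1F)F`.

The forecaster thought the trifluoromethyl radical strongly electrophilic. It reasoned that such a radical should add to an arene with a very small electronic barrier.

The change drawn is an attack of a small carbon radical on a ring carbon of a six-membered aromatic ring.

I read the ring now. It has six members. C5 carries the amide nitrogen, and that nitrogen carries a chloroacetyl group and a branched alkyl chain. C2 carries the trifluoromethyl group. C7 carries one hydrogen and is bonded to both C2 and C5. The one bond that forms is C7-C4. C5-C7 and C2-C7 each drop to a single bond.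

The forecaster judged this ring less inviting than benzene. It reasoned that the ring trifluoromethyl group and the carboxamide would work against the radical, and it thought the acylated nitrogen only a weak donor. It inferred some polar help at C7 from the nitrogen on C5. It expected stabilisation of the new radical by the nitrogen and the carbonyl, felt only in part at an early transition state. The forecaster reasoned that the groups on C2 and C5 would hinder the approach to C7. It concluded that the electronic barrier should lie a little above that of an unhindered arene position. The forecaster reasoned that bringing two separated species together at standard pressure would add a heavy entropy penalty to that barrier. It expected a long forming C7-C4 bond at an early transition state. It reasoned that the raised barrier and the poor ring would pull that bond in a little.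

I turn to the calculation: barriers count from the separated molecules, in gas-phase free energy (low modes treated after Grimme, 1 atm and 298 K). The neural network potential OrbMol v2 yielded both geometries and energies.

The step costs a barrier of 17.5 kcal/mol. The blind guess of 15.0 kcal/mol for the barrier ended up 2.5 kcal/mol too low. The step also has a reaction energy of -6.6 kcal/mol between the separate, relaxed molecules of both sides. The barrier is that of a single initial conformer.

Now the ring bonds. The ring has C5-C7 at 1.38 Å at the reactant end and C2-C7 measuring 1.39 Å at the path's reactant end. Next I find a C5-C7 length of 1.42 Å in the transition structure and C2-C7 measuring 1.42 Å at the saddle. Then come C5-C7 measuring 1.51 Å in the path's last minimum, C2-C7 measuring 1.51 Å at the end of the path and C7-C4 measuring 1.55 Å at the path's product end.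

One length remains: C7-C4 measuring 2.21 Å in the transition state. The forecast of 2.25 Å for C7-C4 turned out 0.04 Å too long. The potential stands in for ωB97M-V/def2-TZVPD. The energy of the separated reactants was raised by four tenths of a kcal/mol, a correction fitted to DFT on like steps.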